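Begin at the reactant end of the path, with the four-membered ring as it is drawn on the left of this reaction: `C[C@@H:1]1[CH:2]=[C:8](C2CCC2)[O:9]1>>C/[CH:1]=[CH:2]/[C:8](C1CCC1)=[O:9]`. As drawn, from left to right, this step is a four-electron ring opening of a 2H-oxete.

Reading the left side as a synthetic chemist, I see a ring of four atoms: C1, C2, C8 and O9. C1 carries the methyl group and one hydrogen, and it is the stereocentre. C2 carries one hydrogen and is joined to C8 by the double bond. C8 carries the cyclobutyl ring and is bonded to O9, and O9 closes the ring back to C1. On the right the four-membered ring with the oxygen is gone. What stands there is an open chain: the methyl group on C1, a trans double bond between C1 and C2, and a ketone at C8 with the cyclobutyl ring still attached.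

Reading the two sides bond by bond gives four changes. O9-C1 breaks. O9-C8 rises to a double bond. C2-C1 rises to a double bond. C8-C2 drops to a single bond. The methyl group and the cyclobutyl ring take no part in that list.

Three things are open: how high the climb is, where the transition state stands, and what O9-C1 looks like there. Before any energy comes in, the level is B3LYP-D3(BJ)/def2-SVP in the gas phase and the energies are given in electronic energy, unless something else is named; a barrier is counted from the minimum at the reactant end of the path. For the bonds, the bond orders are of Wiberg's kind, in the IAO basis.

Does the path run in one stage or in several? The path runs in one stage.

Where does the transition state lie? The transition state comes at 51% of the stretch of the path in which the bonds change. Judged by how far the bond changes have come, the transition state is central.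

How long is O9-C1 at that place, and how much bond is left? 51% into the stretch of the path in which the bonds change, the electronic energy at B3LYP-D3(BJ)/def2-SVP in the gas phase stands at 23.6 kcal/mol above the minimum at the reactant end of the path; O9-C1 is 1.97 Å long (bond order 0.52).

Where on the path does O9-C1 reach the middle of its change? O9-C1 reaches half of its change at 54% of the stretch of the path in which the bonds change.

How high is the climb to the top? The climb comes out as a 23.6 kcal/mol barrier in electronic energy above the minimum at the reactant end of the path at B3LYP-D3(BJ)/def2-SVP in the gas phase. A second method gives a 26.3 kcal/mol barrier in electronic energy above the minimum at the reactant end of the path at ωB97M-V/def2-TZVP//B3LYP-D3(BJ)/def2-SVP in the gas phase.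

Past the top, the bond to look at is again O9-C1. 93% into the stretch of the path in which the bonds change, the electronic energy at B3LYP-D3(BJ)/def2-SVP in the gas phase stands at 11.9 kcal/mol above the minimum at the reactant end of the path; O9-C1 is 2.25 Å long (bond order 0.14). The point at 93% of that stretch is not the path's end: its energy stands 38.6 kcal/mol above the minimum at the product end of the path. Overall, the step shows a reaction energy in electronic energy between the minima at the two ends of the path at B3LYP-D3(BJ)/def2-SVP in the gas phase that comes to -26.7 kcal/mol.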